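Which groups sit on the reacting atoms? The reaction as drawn is `c1ccc([C:4](=[O:8])[N-:1][N+:9]#[C:6]c2ccco2)cc1>>c1ccc(-[c:4]2[o:8][c:6](-c3ccco3)[n:9][n:1]2)cc1`. A phenyl ring sits on C4, the carbonyl carbon, whose other two neighbours are O8, joined by a double bond, and N1. A furan ring sits on C6, joined through the ring carbon next to the furan oxygen. Two nitrogens link these two carbons: N1 carries the formal negative charge, N9 carries the formal positive charge, and N9 is joined to C6 by a triple bond.

What can close? The open chain runs O8, C4, N1, N9, C6, and it has five atoms. A bond between its two ends closes a five-membered ring, with the two nitrogens side by side and the oxygen between the two carbons. That ring is the oxadiazole of the product, `c1ccc(-c2nnc(-c3ccco3)o2)cc1`, which carries no formal charges.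

Which bonds change? C6-O8 forms, and it is the one new bond of the step. C4-O8 drops to a single bond. N1-C4 rises to a double bond. C6-N9 drops from a triple to a double bond. Nothing breaks.

Do the electron pairs balance as drawn? A lone pair of N1 moves into N1-C4, which cancels the negative charge there. A pair of C4-O8 moves onto O8, and a lone pair of O8 moves into the new C6-O8. A pair of C6-N9 moves onto N9, which cancels the positive charge there. The phenyl ring stays on C4 and the furan ring stays on C6.

How high is the barrier to this ring closure? No structure was relaxed in a solvent: each number there rests on single points at the gas-phase geometries and is set against the gas phase; energies are electronic, at B3LYP-D3(BJ)/def2-SVP, the barrier counted from the minimum at the reactant end of the path; 0.5 kcal/mol or less counts as about the same. The calculation finds a barrier of 5.9 kcal/mol in the gas phase for the closure.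

In acetonitrile the conductor-like model lowers the barrier by 0.1 kcal/mol and SMD leaves it unchanged to the tenth of a kcal/mol: both count as about the same as in the gas phase. In toluene the conductor-like model leaves the barrier unchanged to the tenth of a kcal/mol and SMD raises it by 0.6 kcal/mol: the first counts as about the same as in the gas phase. Between the two solvents in the conductor-like model the barrier differs by 0.1 kcal/mol, which counts as about the same.

By charge is meant the IAO charge. The labelled atoms are O8, C4, N1, N9 and C6, the chain from the carbonyl oxygen to the carbon bearing the furan ring as drawn, and at them C6-O8 forms, C4-O8 drops to a single bond, N1-C4 rises to a double bond and C6-N9 drops to a double bond. Signs aside, the labelled atoms bear 0.11 e less charge at the transition state than at the reactant end of the path. Take 100 steps computed alike whose labelled atoms bear over 0.10 e less charge, signs aside, at the transition state: acetonitrile in the conductor-like model lowers the barrier in 31 of them, leaves it about the same in 35 and raises it in 34; this step is among the 35 with about the same barrier; in SMD acetonitrile leaves this step's barrier about the same.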